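`N#C[C:4]1=[CH:5][CH:1]=[CH:7]C1.C[CH:2]=[O:8]`

Look at the drawings and begin with the atoms that react. Every diene here is a five-membered carbon ring: a double bond joins C4 and C5, another joins C1 and C7, and a ring methylene links C7 back to C4. C7 carries one hydrogen. C4 carries the group that varies. The partner is always the aldehyde `C[CH:2]=[O:8]`, with a methyl group on its carbonyl carbon C2 and with O8 as its oxygen.

Take the cyano member as your model: `N#C[C:4]1=[CH:5][CH:1]=[CH:7]C1.C[CH:2]=[O:8]>>C[C@H:2]1[C@@H:7]2C[C@@:4](C#N)([CH:5]=[CH:1]2)[O:8]1`. What happens to the bonds? In every member C7-C2 forms and C4-O8 forms. C1-C5 rises to a double bond, and C7-C1, C5-C4 and C2-O8 each drops to a single bond. The reacting atoms make a ring of six atoms at the transition state.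

What differs, then? Only the group on C4, and you can see that it sits directly on a reacting atom, the one that takes up O8. Read the six dienes in turn: the cyano member `N#C[C:4]1=[CH:5][CH:1]=[CH:7]C1`, the methoxy member `CO[C:4]1=[CH:5][CH:1]=[CH:7]C1`, the methyl member `C[C:4]1=[CH:5][CH:1]=[CH:7]C1`, the chloro member `Cl[C:4]1=[CH:5][CH:1]=[CH:7]C1`, the ethyl member `CC[C:4]1=[CH:5][CH:1]=[CH:7]C1` and the methoxycarbonyl member `COC(=O)[C:4]1=[CH:5][CH:1]=[CH:7]C1`. Which atom of the group touches C4? In the methyl and ethyl members it is a saturated carbon. In the cyano and methoxycarbonyl members it is a carbon with a multiple bond to a heteroatom. In the methoxy member it is an oxygen, and in the chloro member it is the chlorine itself.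

What would you say from these drawings alone? The forecaster reasoned that the aldehyde is the electron-poor partner and that the barrier depends chiefly on how much electron density the group on C4 pushes toward C7. The forecaster expected that the methoxy group would be the strongest donor and would give the lowest barrier. The forecaster judged that the methyl and ethyl groups would come next as weak donors, with methyl slightly below ethyl. The forecaster argued that the chloro group would stand above both, with weak donation through its lone pairs and inductive withdrawal. The forecaster thought that the methoxycarbonyl group would deplete the diene and raise the barrier further. It reasoned that the cyano group would be the strongest net acceptor and would give the highest barrier.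

Now to the calculation, with one convention for all that comes: unless something else is named, an energy here is an electronic energy at ωB97M-V/def2-TZVP on geometries from B3LYP-D3(BJ)/def2-SVP in the gas phase, and a barrier is counted from the separated molecules. Turning to the computed barriers, the blind forecast that the barriers would rise in the order the methoxy member, the methyl member, the ethyl member, the chloro member, the methoxycarbonyl member and the cyano member holds as far as the calculation tells them apart: in rising order of the barrier in electronic energy above the separated molecules at ωB97M-V/def2-TZVP//B3LYP-D3(BJ)/def2-SVP in the gas phase: the methoxy member, 15.3 kcal/mol; the methyl member, 18.3 kcal/mol, and the ethyl member, 18.5 kcal/mol, about the same; the chloro member, 21.0 kcal/mol; the methoxycarbonyl member, 24.0 kcal/mol; the cyano member, 25.2 kcal/mol. The calculation spans a range of 9.9 kcal/mol between the lowest and the highest value of the barrier in electronic energy above the separated molecules at ωB97M-V/def2-TZVP//B3LYP-D3(BJ)/def2-SVP in the gas phase in the series. Beside it stands a range of 10.2 kcal/mol between the lowest and the highest value of the barrier in electronic energy above the separated molecules at B3LYP-D3(BJ)/def2-SVP in the gas phase in the series.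

Now leave the energies and open up the transition states. For what comes, the bond orders are of Wiberg's kind, in the IAO basis and the charges are IAO charges, at B3LYP-D3(BJ)/def2-SVP. Where on the path do they stand? The transition state is central in all six members.

How far apart are C4 and O8 there? In rising order of the length of C4-O8 at the transition state: the cyano member, 2.06 Å, and the methoxycarbonyl member, 2.07 Å, and the chloro member, 2.08 Å, and the ethyl member, 2.08 Å, and the methyl member, 2.09 Å, about the same; the methoxy member, 2.16 Å. Put both contacts of a single structure side by side and you get C7-C2 at 1.93 Å and C4-O8 at 2.16 Å at the transition state of the methoxy member. Next to it stands C7-C2 at 1.91 Å and C4-O8 at 2.06 Å at the transition state of the cyano member. Which of the two bonds has come further in these two structures? C7-C2 is further along than C4-O8 at the transition state of the methoxy member, and at the transition state of the cyano member, C4-O8 is less advanced than C7-C2. And what share of the change has been made? On average the two forming bonds stand at 42% of their change in bond order at the transition state of the methoxy member, and on average the two forming bonds stand at 47% of their change in bond order at the transition state of the cyano member.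

How evenly do the two bonds change across the six? In rising order of the synchronicity at the transition state: the methoxy member, 0.66; the chloro member, 0.76, and the methyl member, 0.78, and the cyano member, 0.79, and the methoxycarbonyl member, 0.79, and the ethyl member, 0.80, about the same.

One quantity remains: the charge on C4, the atom that bears the varied group. In rising order of the charge on C4 at the transition state: the cyano member, 0.09 e, and the methoxycarbonyl member, 0.09 e, and the chloro member, 0.11 e, about the same; the ethyl member, 0.16 e, and the methyl member, 0.17 e, about the same; the methoxy member, 0.33 e. Does the charge on C4 go along with the barrier? Among the six members, in every pair that differs in both, the lower barrier in electronic energy above the separated molecules at ωB97M-V/def2-TZVP//B3LYP-D3(BJ)/def2-SVP in the gas phase goes with the more positive charge on C4 at the transition state; in three further pairs the barrier differs though that charge does not.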